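In the step `CC[S:1][O:2][CH2:4][C:5]#[C:3]C>>CC[S@:1]([C:3](C)=[C:5]=[CH2:4])=[O:2]`, which bonds are new on the product side, which are gone, and what stands at the reacting atoms?

In the reactant `CC[S:1][O:2][CH2:4][C:5]#[C:3]C`, S1 carries an ethyl group and a single bond to O2, O2 is bonded to the methylene carbon C4, C4 is attached to the alkyne carbon C5, and the other alkyne carbon, C3, carries a methyl group. The step drawn here, read from left to right, is a [2,3]-sigmatropic rearrangement of a propargylic sulfenate to an allenyl sulfoxide. The product `CC[S@:1]([C:3](C)=[C:5]=[CH2:4])=[O:2]` is a sulfoxide whose S1 carries the ethyl group, O2 and C3, and it is drawn with a defined configuration at S1. Its allene chain runs C3, C5, C4, with the methyl group on C3 and a terminal methylene at C4. The new bond is C3-S1, and C4-O2 is gone. O2-S1 and C5-C4, single in the reactant, are double bonds in the product, and C3-C5, drawn triple in the reactant, is drawn double there.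

Only the level of the energy changes: the geometries are those of B3LYP-D3(BJ)/def2-SVP; each reaction energy is taken between the reactant and the product, each at its lowest located minimum; the comparison is of electronic energies in the gas phase. This step's reaction energy reads 6.4 kcal/mol at B3LYP-D3(BJ)/def2-SVP and -1.2 kcal/mol at ωB97M-V/def2-TZVP, a shift of -7.6 kcal/mol; the two levels give the reaction energy opposite signs. For this class (89 counted steps), the median shift is -7.8 kcal/mol and eight of ten fall between -9.2 kcal/mol and -6.7 kcal/mol; this step is among those counted and lies inside that span. With a further step of this class in hand, take 7.8 kcal/mol off the value at B3LYP-D3(BJ)/def2-SVP, and the result estimates its reaction energy at ωB97M-V/def2-TZVP, usually to within 1.4 kcal/mol, as far as that span reaches from the median; that margin is on the change of level alone. This step by the rule: 6.4 kcal/mol less 7.8 kcal/mol comes to -1.4 kcal/mol, against -1.2 kcal/mol at ωB97M-V/def2-TZVP; the difference, 0.2 kcal/mol, is inside the margin.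

How often such an estimate holds was counted on some computed cases of the class; for further cases it may hold less often.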